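`[CH:1]#[N+:3][CH2-:6].FC(F)(F)[C:9]#[N:8]>>FC(F)(F)[C:9]1=[N:8][CH2:6][N:3]=[CH:1]1`

`c1ccc([C:1]#[N+:3][CH2-:6])cc1.FC(F)(F)[C:9]#[N:8]>>FC(F)(F)[C:9]1=[N:8][CH2:6][N:3]=[C:1]1c1ccccc1`

One class holds both reactions shown: taken from left to right as drawn, either one is a 1,3-dipolar cycloaddition of a nitrile ylide to a cyano group.

Both reactions have the same second molecule on the left-hand side, a nitrile whose cyano carbon C9 carries a trifluoromethyl group and whose nitrogen is N8. The other molecule on the left-hand side is the nitrile ylide, a chain of C1, N3 and C6 with a positive formal charge on N3 and a negative one on the methylene carbon C6. The right-hand side of each reaction is a single neutral molecule with a five-membered ring. Around that ring run C1, C9, N8, C6 and N3, in this sequence, back to C1. Two bonds are new on the right-hand side, C1-C9 and C6-N8, and none is broken outright. Gone are the two triple bonds: C9-N8 is a double bond in the ring, and the atoms C1 and N3, triple-bonded on the left, are double-bonded on the right. The formal charges on N3 and C6 are gone as well. The one group that is changed is the substituent on C1: the hydrogen member has a hydrogen atom there, the phenyl member a phenyl ring bonded through one of its carbons. On the left-hand side this group is on the terminal carbon of the ylide; on the right-hand side it is on the ring carbon C1, directly on an atom whose bonds change.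

The four reaction energies are electronic energies, computed for the gas phase; the structures of reactants and products were optimised once, at B3LYP-D3(BJ)/def2-SVP, and both levels use them; two reaction energies within 1.0 kcal/mol of each other are too close to call; otherwise the more negative one is named as the lower; both reaction energies are defined alike: the difference between the separate, relaxed molecules of the two sides, with the left-hand side subtracted. The reaction energies at B3LYP/def2-SVP are -66.0 kcal/mol (the hydrogen member) and -64.2 kcal/mol (the phenyl member); the hydrogen member's reaction energy is the lower of the two, by 1.8 kcal/mol. The hydrogen member has a reaction energy of -70.2 kcal/mol at B3LYP-D3(BJ)/def2-SVP, the phenyl member one of -70.6 kcal/mol; the two differ by 0.4 kcal/mol: too close to call. The difference, the phenyl member's reaction energy less the hydrogen member's, is itself a reaction energy: that of a formal exchange, the phenyl member's reaction run forwards and the hydrogen member's run backwards. The hydrogen member's reaction energy shifts by -4.2 kcal/mol between B3LYP/def2-SVP and B3LYP-D3(BJ)/def2-SVP; the phenyl member's shifts by -6.4 kcal/mol; the difference was +1.8 kcal/mol and becomes -0.4 kcal/mol: a change of 2.2 kcal/mol. Within the class (38 counted pairs from 30 reactions), by size, reaction energies shift by 6.1 kcal/mol in the median and differences change by 0.9 kcal/mol; eight in ten differences change by no more than 1.8 kcal/mol; a lower member is named at B3LYP/def2-SVP in 31 pairs; at B3LYP-D3(BJ)/def2-SVP that member stays lower in 21, gives way in 1, and the call is too close in 9; this pair was itself counted. Given a further pair from this class, no correction is applied: the difference at B3LYP/def2-SVP is taken over at B3LYP-D3(BJ)/def2-SVP, and eight times out of ten that misses by 1.8 kcal/mol or less; the lower member stays the lower in 21 of 31 pairs that can be ranked; the 0.9 kcal/mol of a difference compares with 6.1 kcal/mol for a reaction energy on its own: at least double; the 1.8 kcal/mol reflects how the differences scatter, not how accurate either level is. The rule, applied to this pair, misses by 2.2 kcal/mol, outside the 1.8 kcal/mol allowed; and a ranking is possible at B3LYP/def2-SVP (the hydrogen member lower) but not at B3LYP-D3(BJ)/def2-SVP.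

How often such an estimate holds was counted on some computed cases of the class; for further cases it may hold less often.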